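The starting ring `O=[C:1]1[NH:9][CH:2]=[N:4][CH2:6]1` has five members. C1 is a carbonyl carbon, bonded inside the ring to the nitrogen N9, which bears a hydrogen, and to the methylene carbon C6. N9 is joined to C2, a carbon with one hydrogen that is drawn with a double bond to N4, and N4 is joined to C6. The products are `[N+:4](=[CH-:2])=[CH2:6]` and `O=[C:1]=[NH:9]`. Two ring bonds must go: C2-N9 breaks and C1-C6 breaks. C1, N9 and the oxygen leave as one fragment, while C2, N4 and C6 stay joined as the other, drawn with a positive charge on N4 and a negative one on C2. The reacting atoms make up a ring of five in the transition state.

What would one expect from the structures alone? The forecaster pictured the step as the reverse of a cycloaddition of a three-atom dipole. It reasoned that both bonds would be lost through one cyclic transition state with no intermediate, so that the path should run in one stage. The forecaster judged the ring to be stable and the charged fragment to be high in energy, so the transition state was expected to lie late. The forecaster assumed that the reverse addition would cost only a small climb, so the barrier should sit just above the energy of reaction. On the sequence, the forecaster reasoned that in the addition the methylene end would bond to the carbonyl carbon first. Read backward, C2-N9 should then give way first and C1-C6 should linger.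

Two conventions are needed for the walk along the path. For the energies, barriers are counted from the minimum at the reactant end of the path; unless something else is named they are given in electronic energy, in the gas phase, at B3LYP-D3(BJ)/def2-SVP. For the bonds, bond orders are Wiberg bond orders in the IAO basis.

Where do the two breaking bonds stand on the way up? The place to look is the link between the amide nitrogen and C2, set beside the link from the carbonyl carbon to the methylene group: 26% into the stretch of the path in which the bonds change, the electronic energy at B3LYP-D3(BJ)/def2-SVP in the gas phase stands at 58.1 kcal/mol above the minimum at the reactant end of the path; C2-N9 is 2.10 Å long (bond order 0.58), C1-C6 is 1.55 Å long (0.90).

Which bond goes first? On the sequence, the blind forecast that C2-N9 would change before C1-C6 along the path holds: along the path C2-N9 changes before C1-C6.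

What remains to be watched is the carbon-carbon link near the product end, where 99% into the stretch of the path in which the bonds change, the electronic energy at B3LYP-D3(BJ)/def2-SVP in the gas phase stands at 75.5 kcal/mol above the minimum at the reactant end of the path; C2-N9 is 2.98 Å long (bond order 0.02), C1-C6 is 2.32 Å long (0.13).

Do the two changes merge into a single event? On the shape of the path, the blind forecast that the path would run in one stage does not hold: the path runs in two stages through a single transition state, with no minimum between them.

Where along this stretch does the top lie? On its position, the forecast that the transition state would be late holds: judged by how far the bond changes have come, the transition state is late.

How high is the top? The calculation gives an 81.8 kcal/mol barrier in electronic energy above the minimum at the reactant end of the path at B3LYP-D3(BJ)/def2-SVP in the gas phase. With the second functional on the same geometries the calculation gives an 85.5 kcal/mol barrier in electronic energy above the minimum at the reactant end of the path at ωB97M-V/def2-TZVP//B3LYP-D3(BJ)/def2-SVP in the gas phase. As for the height, the blind forecast of 48.0 kcal/mol for the barrier in electronic energy above the minimum at the reactant end of the path at B3LYP-D3(BJ)/def2-SVP in the gas phase came out 33.8 kcal/mol too low.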